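`O=[N+]([O-])c1cccc([C@H:6]2[CH:7]=[CH:2][CH2:3][S@:8](=O)[O:4]2)c1>>O=[N+]([O-])c1cccc(/[CH:6]=[CH:7]/[CH:2]=[CH2:3])c1.O=[S:8]=[O:4]`

`O=[S@@:8]1[CH2:3][CH:2]=[CH:7][C@@H:6](c2ccoc2)[O:4]1>>O=[S:8]=[O:4].c1cc(/[CH:6]=[CH:7]/[CH:2]=[CH2:3])co1`

Each of the two reactions drawn here, read from left to right, is a retro-hetero-Diels-Alder loss of sulfur dioxide from a sultine to a diene.

The ring stays the same in the 3-nitrophenyl member and the 3-furyl member. It has six members, C6, C7, C2, C3, S8 and O4, and the bond from O4 to C6 closes it. C7 and C2 carry the one carbon-carbon double bond of the ring, and C3 is a methylene group on sulfur. S8 holds an oxygen outside the ring as well as O4 inside it. Both members open the ring in the same way. C3-S8 breaks and C6-O4 breaks, and no bond forms between atoms that were apart. Along the remaining atoms the bonding shifts: C3-C2 rises to a double bond, C7-C6 rises to a double bond, C2-C7 drops to a single bond, and O4-S8 rises to a double bond.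

The one change from member to member is the group on C6. In the 3-nitrophenyl member, C6 carries a benzene ring with a nitro group on it. In the 3-furyl member, C6 carries a furan ring, joined through one of its carbons. The group sits directly on C6, an atom that loses its bond to O4. Each member gives two products. One is sulfur dioxide, made of S8, O4 and the outside oxygen. The other is an open-chain diene with C6, C7, C2 and C3 in a row, C3 as its methylene end, and the group still on C6, drawn trans across the double bond to C7.

Either member's barrier starts from the reactant at its lowest located minimum; two barriers that lie 1.0 kcal/mol or less apart count as too close to call; the geometries come from B3LYP-D3(BJ)/def2-SVP for both kinds of energy, the harmonic frequencies from the same level; the numbers compared are barriers at B3LYP-D3(BJ)/def2-SVP in the gas phase; 298.15 K and 1 atm, ideal gas, are the conditions of the free energies.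

The 3-nitrophenyl member comes to a barrier of 15.9 kcal/mol in electronic energy, the 3-furyl member to one of 14.4 kcal/mol, a gap of 1.5 kcal/mol with the 3-furyl member as the lower.

For the 3-nitrophenyl member the barrier in free energy is 15.1 kcal/mol, for the 3-furyl member it is 13.1 kcal/mol, a gap of 2.0 kcal/mol with the 3-furyl member as the lower.

From electronic energy to free energy the 3-nitrophenyl member's barrier moves by -0.8 kcal/mol and the 3-furyl member's by -1.3 kcal/mol; taken as the 3-furyl member's barrier less the 3-nitrophenyl member's, the gap is -1.5 kcal/mol in electronic energy and -2.0 kcal/mol in free energy, a move of 0.5 kcal/mol.

Over 289 counted pairs, made of 249 reactions of this class, a barrier's move has a median size of 1.9 kcal/mol, a gap's move one of 0.3 kcal/mol, and eight of ten gaps move by no more than 0.6 kcal/mol; of the 148 pairs whose gap is called in electronic energy, the order in free energy is the same in 138, the reverse in none and too close to call in 10; the count takes in this pair too.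

If a further pair of this class is in question, the gap in free energy is usually found within 0.6 kcal/mol of the gap in electronic energy; a single barrier is another matter: its median move, 1.9 kcal/mol, is at least twice the gap's, 0.3 kcal/mol; these numbers are on the change of the kind of energy alone, not on how true the harmonic treatment is.

With 0.5 kcal/mol, the move of this pair's gap lies within the allowance of 0.6 kcal/mol; the pair's order holds: the 3-furyl member has the lower barrier in electronic energy and in free energy.

How often such an estimate holds was counted on some computed cases of the class; for further cases it may hold less often.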